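The bonds to be made and broken stand labelled in the reaction `C[C:3](C)=[N+:2]=[CH-:1].N[CH:9]=O>>C[C:3](C)([N:2]=[CH2:1])[C:9](N)=O`. The class of this step gathers steps that start from two molecules, drawn from a public data set and recomputed at one level, in each of which, as here, a carbon-carbon bond forms, a carbon-hydrogen bond forms, a carbon-hydrogen bond breaks and a carbon-nitrogen double bond becomes a single bond. The sorting looks at the changing bonds and at which of them share an atom, at nothing beyond in the molecules; the members hold up to 9 non-hydrogen atoms. One reactant, `C[C:3](C)=[N+:2]=[CH-:1]`, is a chain of three heavy atoms, C3, N2 and C1, joined by two cumulated double bonds. C3 at one end of the chain carries two methyl groups and no hydrogen. N2 in the middle bears a formal positive charge. C1 at the other end bears a formal negative charge and one hydrogen atom. The other reactant, `N[CH:9]=O`, is formamide: C9 carries an amino group, a doubly bonded oxygen atom and the hydrogen atom H9. Two bonds form and one breaks. C9-H9 breaks, and the new bond C1-H9 places H9 on C1. The new bond C3-C9 joins the two molecules, linking the methyl-bearing end of the chain to the carbonyl carbon of formamide. C3-N2 drops to a single bond. The product, `C[C:3](C)([N:2]=[CH2:1])[C:9](N)=O`, is a neutral molecule with no formal charges. Its C3 has four non-hydrogen neighbours: two methyl groups, N2 and C9. Its C1 is a methylene end on N2, with H9 as one of its two hydrogen atoms. Its C9 bears C3 in the place of H9 and is the carbon of a primary amide group. The two barriers are taken from the separated molecules; one level serves throughout, B3LYP-D3(BJ)/def2-SVP, for geometries and harmonic frequencies too; free energies are for ideal gases at 1 atm each, 298.15 K; in this class two molecules meet at the saddle point. The Gibbs free energy of activation is the electronic barrier plus the changes in zero-point energy and thermal enthalpy, plus the entropy term, which is minus the temperature times the change in entropy. A correction of +11.7 kcal/mol leads from this step's barrier of 18.0 kcal/mol in electronic energy to 29.7 kcal/mol in free energy. Taken alone the entropy term amounts to +13.2 kcal/mol; joining two freely moving molecules into one unit at the saddle point trades translation and rotation for vibration. 47 of this class's steps give a median correction of +9.7 kcal/mol; their middle four fifths span +8.0 kcal/mol to +11.7 kcal/mol; the step told here lies at the upper end of that range. A margin of 2.0 kcal/mol around the electronic barrier plus 9.7 kcal/mol took in at least four in five of these steps: keep it for a further step. Checked on this step itself: 27.7 kcal/mol from the rule, 29.7 kcal/mol from the calculation, a distance of 2.0 kcal/mol, inside the margin.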